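The amine `COC(=O)C[N:8]1CCCC1` carries a five-membered ring. That ring contains N8, whose third substituent is a methylene bearing the ester group. In the partner `N#C[CH2:9][Br:5]`, the methylene carbon C9 bears the cyano group and Br5. The step as drawn is `COC(=O)C[N:8]1CCCC1.N#C[CH2:9][Br:5]>>COC(=O)C[N+:8]1([CH2:9]C#N)CCCC1.[Br-:5]`. The bond N8-C9 forms and the bond C9-Br5 breaks. Neither partner carries a formal charge as drawn, while the product side holds a cation with its positive charge on N8 and a free bromide. The step drawn here, read from left to right, is a Menshutkin reaction (an amine with an alkyl halide).

The forecaster reasoned that the ring would keep its two arms pulled back and leave the lone pair on N8 fairly accessible. Against that, the forecaster argued that the ester group would make N8 a somewhat weaker nucleophile, at a small cost in the barrier. The cyano group next to C9 was expected to lower the barrier relative to a simple alkyl bromide. The forecaster assumed that bromide would be a good leaving group. It concluded that the barrier would stay clearly below that of a plain alkyl bromide. The step was expected to release energy, though not hugely. The forecaster reasoned that the continuum would only partly compensate the new charge-separated pair, and that the cyano group would mildly destabilize the ammonium.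

For what follows, energies are given in electronic energy at ωB97M-V/def2-TZVP//B3LYP-D3(BJ)/ma-def2-SVP (with p functions on hydrogen) in a conductor-like polarizable continuum model of acetonitrile, unless something else is named, and a barrier is counted from the separated molecules; the geometries were optimised in that medium too. For the climb from the two molecules to the saddle point, the calculation gives a barrier in electronic energy above the separated molecules at ωB97M-V/def2-TZVP//B3LYP-D3(BJ)/ma-def2-SVP (with p functions on hydrogen) in a conductor-like polarizable continuum model of acetonitrile that comes to 12.1 kcal/mol. On the height of this climb, the blind forecast of 15.0 kcal/mol for the barrier in electronic energy above the separated molecules at ωB97M-V/def2-TZVP//B3LYP-D3(BJ)/ma-def2-SVP (with p functions on hydrogen) in a conductor-like polarizable continuum model of acetonitrile came out 2.9 kcal/mol too high.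

What that number means depends on three choices that the calculation lets us vary: the starting point, the level and the medium. The separated molecules are one zero. The complex of the two partners is another, and from it the calculation yields a barrier in electronic energy above the complex of the two partners at ωB97M-V/def2-TZVP//B3LYP-D3(BJ)/ma-def2-SVP (with p functions on hydrogen) in a conductor-like polarizable continuum model of acetonitrile that comes to 15.9 kcal/mol. How far apart do the two zeros lie? Counted from the complex of the two partners the barrier in electronic energy at B3LYP-D3(BJ)/ma-def2-SVP (with p functions on hydrogen) in a conductor-like polarizable continuum model of acetonitrile is 4.5 kcal/mol higher than counted from the separated molecules. One caution: in a basis of this size each partner borrows the other's basis functions once the two are close, which lowers the complex and the transition state by a few kcal/mol against the separated molecules (basis-set superposition).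

The next comparison keeps the geometries fixed and varies the method and basis set. The barrier in electronic energy above the separated molecules in a conductor-like polarizable continuum model of acetonitrile, always with the saddle point and the minima on both sides as optimised at B3LYP-D3(BJ)/ma-def2-SVP (with p functions on hydrogen), comes to 4.5 kcal/mol at B3LYP-D3(BJ)/ma-def2-SVP (with p functions on hydrogen), 5.4 kcal/mol at B3LYP-D3(BJ)/def2-TZVP, 11.4 kcal/mol at M06-2X/def2-TZVP, 12.7 kcal/mol at ωB97X-D/def2-TZVP and 12.1 kcal/mol at ωB97M-V/def2-TZVP.

Last comes the medium itself. Going from the gas phase to a conductor-like polarizable continuum model of acetonitrile at B3LYP-D3(BJ)/ma-def2-SVP (with p functions on hydrogen), both on the geometries optimised in a conductor-like polarizable continuum model of acetonitrile, in electronic energy, lowers the barrier, counted from the separated molecules, by 4.5 kcal/mol. A second medium enters the same way: going from the gas phase to a conductor-like polarizable continuum model of dichloromethane at B3LYP-D3(BJ)/ma-def2-SVP (with p functions on hydrogen), both on the geometries optimised in a conductor-like polarizable continuum model of acetonitrile, in electronic energy, lowers the barrier, counted from the separated molecules, by 3.9 kcal/mol. A third stands beside these two: going from the gas phase to a conductor-like polarizable continuum model of water at B3LYP-D3(BJ)/ma-def2-SVP (with p functions on hydrogen), both on the geometries optimised in a conductor-like polarizable continuum model of acetonitrile, in electronic energy, lowers the barrier, counted from the separated molecules, by 4.6 kcal/mol.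

The step closes with a reaction energy of -18.3 kcal/mol in electronic energy between the minima at the two ends of the path at ωB97M-V/def2-TZVP//B3LYP-D3(BJ)/ma-def2-SVP (with p functions on hydrogen) in a conductor-like polarizable continuum model of acetonitrile. The step also has a reaction energy of -20.6 kcal/mol in electronic energy between the minima at the two ends of the path at B3LYP-D3(BJ)/ma-def2-SVP (with p functions on hydrogen) in a conductor-like polarizable continuum model of acetonitrile. The separate molecules show a reaction energy of -17.0 kcal/mol in electronic energy between the separate, relaxed molecules of the two sides at ωB97M-V/def2-TZVP//B3LYP-D3(BJ)/ma-def2-SVP (with p functions on hydrogen) in a conductor-like polarizable continuum model of acetonitrile. The blind forecast of -9.0 kcal/mol for the reaction energy in electronic energy between the separate, relaxed molecules of the two sides at ωB97M-V/def2-TZVP//B3LYP-D3(BJ)/ma-def2-SVP (with p functions on hydrogen) in a conductor-like polarizable continuum model of acetonitrile came out 8.0 kcal/mol too high.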